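Read the groups off the drawing: a cyano group and a dimethylamino group sit on the two alkene carbons of one partner, and only hydrogens sit on the two carbon ends of the other: `[CH:5]#[N+:2][CH2-:8].CN(C)/[CH:7]=[CH:6]/C#N>>CN(C)[C@H:7]1[CH2:8][N:2]=[CH:5][C@@H:6]1C#N`. As drawn, from left to right, this step is a 1,3-dipolar cycloaddition of a nitrile ylide to an alkene. The ylide is a chain of three heavy atoms, C5, N2 and C8. C5 carries one hydrogen and is triple-bonded to N2, which bears the formal positive charge. C8 is a methylene end with the formal negative charge. The alkene joins C6 and C7 by a double bond, with the cyano group on C6, the dimethylamino group on C7 and one hydrogen on each. The product is a neutral five-membered ring of C5, C6, C7, C8 and N2, with the cyano and dimethylamino groups as its two substituents. Two new bonds close it: C5-C6 forms between the hydrogen-bearing end of the ylide and the cyano-bearing alkene carbon, and C8-C7 forms between the methylene end and the amine-bearing carbon. C6-C7 drops to a single bond. The ring's one double bond runs between N2 and C5, where the ylide has a triple bond, and the ylide's formal charges are gone. C6 and C7 are drawn as stereocentres in the product.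

The geometries come from B3LYP-D3(BJ)/def2-SVP and stay the same at both levels; the comparison is of electronic energies in the gas phase; by reaction energy is meant the difference between the separate, relaxed molecules of the two sides. From B3LYP-D3(BJ)/def2-SVP to ωB97M-V/def2-TZVP this step's reaction energy goes from -54.2 kcal/mol to -63.4 kcal/mol: a shift of -9.2 kcal/mol. In this class, with 262 steps counted, the same change of level shifts the reaction energy by -6.6 kcal/mol in the median, by -7.9 kcal/mol to -5.8 kcal/mol in eight of ten; among those counted, this step lies under that span. On a further step of the class, take 6.6 kcal/mol off its reaction energy at B3LYP-D3(BJ)/def2-SVP to estimate the one at ωB97M-V/def2-TZVP, usually to within 1.3 kcal/mol, as far as that span reaches from the median; what the margin covers is the shift's spread among the counted steps, not the error of either level. For this step the rule yields -54.2 kcal/mol less 6.6 kcal/mol, that is -60.8 kcal/mol; the value computed at ωB97M-V/def2-TZVP is -63.4 kcal/mol; the difference, 2.6 kcal/mol, is outside the margin.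

How often such an estimate holds was counted on some computed cases of the class; for further cases it may hold less often.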